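`C[C:7]1(C)[CH:5]=[C:6](c2cc(F)cc(F)c2)[CH:2]=[CH:1][S:8]1>>C[C:7](C)=[CH:5]/[C:6](c1cc(F)cc(F)c1)=[CH:2]\[CH:1]=[S:8]`

`C[C:7]1(C)[CH:5]=[C:6](c2ccc(Br)cc2)[CH:2]=[CH:1][S:8]1>>C[C:7](C)=[CH:5]/[C:6](c1ccc(Br)cc1)=[CH:2]\[CH:1]=[S:8]`

One class holds both reactions shown: taken from left to right as drawn, either one is a six-electron ring opening of a 2H-thiopyran, in which the bond from sulfur to the saturated ring carbon breaks, to an open-chain thiocarbonyl compound with a cis middle double bond.

Same in both reactions: the six labelled atoms S8, C1, C2, C6, C5 and C7, the two methyl groups on C7, and an aryl group on C6. Left-hand side, in each member: a six-membered ring of one sulfur and five carbons. Walking round it: S8, C1, C2, C6, C5, C7, and back to S8. Right-hand side, in each member: an open chain in that very order, with S8 at one end and C7, carrying its methyl groups, at the other.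

Bond changes, identical for both. S8-C7 breaks, and the ring is gone. Nothing forms between atoms that were apart on the left-hand side. S8-C1 rises to a double bond, C6-C2 rises to a double bond, and C7-C5 rises to a double bond. C5-C6 drops to a single bond, and C2-C1 drops to a single bond.

The one group that changes is the aryl group. The 3,5-difluorophenyl member has a phenyl ring with two fluorines, each meta to the link to C6; the 4-bromophenyl member has a phenyl ring with one bromine, para to that link. On both sides the group sits on C6, itself an atom whose bonds change, through C5-C6 and C6-C2. The ends of S8-C7 lie two bonds from C6 (C7, through C5) and three bonds from C6 (S8, through C2 and C1).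

A reaction energy is, for both members, the difference between the reactant and the product, each at its lowest located minimum, left-hand side subtracted from right-hand side; what is compared throughout is the electronic reaction energy at B3LYP-D3(BJ)/def2-SVP; a difference of 1.0 kcal/mol or less is too close to call; above that, the lower reaction energy is the more negative or less positive one; the structures of reactants and products were optimised once, in the gas phase, and both media use them.

In the gas phase, 13.2 kcal/mol is computed as the reaction energy of the 3,5-difluorophenyl member, 14.5 kcal/mol as that of the 4-bromophenyl member; the difference comes to 1.3 kcal/mol, and the lower value belongs to the 3,5-difluorophenyl member.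

For the reaction energy in a conductor-like polarizable continuum model of acetonitrile the calculation returns 11.7 kcal/mol for the 3,5-difluorophenyl member and 13.3 kcal/mol for the 4-bromophenyl member: a difference of 1.6 kcal/mol, and the 3,5-difluorophenyl member lies lower.

The difference, the 4-bromophenyl member's reaction energy less the 3,5-difluorophenyl member's, is what a formal exchange would cost or give: the 4-bromophenyl member's reaction forwards together with the 3,5-difluorophenyl member's backwards.

Between the gas phase and the conductor-like model of acetonitrile the shifts in reaction energy are -1.5 kcal/mol for the 3,5-difluorophenyl member, -1.2 kcal/mol for the 4-bromophenyl member; that takes the difference from +1.3 kcal/mol to +1.6 kcal/mol: a change of 0.3 kcal/mol.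

For 222 pairs from 205 reactions of the class, a reaction energy shifts by 1.5 kcal/mol in the median, a difference by 0.6 kcal/mol (sizes only); eight in ten differences change by 1.3 kcal/mol at most; ranking is possible in the gas phase for 181 pairs: in the conductor-like model of acetonitrile the ranking comes out the same in 173, opposite in none, too close to call in 8; this pair is part of that count.

In the case of one more pair from this class, the difference in the conductor-like model of acetonitrile can be put equal to the one in the gas phase, a rule that is off by 1.3 kcal/mol or less eight times out of ten; of the 181 ranked pairs the ranking survives in 173; one reaction energy alone shifts by 1.5 kcal/mol in the median, at least double the 0.6 kcal/mol of a difference; what is measured is the change of medium, not the error of the continuum model.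

Held against that rule, this pair's difference changes by 0.3 kcal/mol, within the rule's 1.3 kcal/mol; and the 3,5-difluorophenyl member keeps the lower reaction energy from the gas phase to the conductor-like model of acetonitrile.

How often such an estimate holds was counted on some computed cases of the class; for further cases it may hold less often.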